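Which bonds change in the step `N#C[C:5]1=[C:11](C#N)[C@:6]2(c3ccc(Cl)cc3)[CH:8]=[CH:4][C@H:9]1[CH2:7][CH2:10]2>>N#C[c:5]1[c:11](C#N)[c:6](-c2ccc(Cl)cc2)[cH:8][cH:4][cH:9]1.[CH2:7]=[CH2:10]`, and how high is its barrier?

C6-C10 and C9-C7 have to break, and no new link between two atoms forms; what has to be made is double-bond character along bonds already present. C7-C10 rises to a double bond, and the two methylene carbons leave as ethene, `C=C`. C6-C11, C6-C8, C5-C9 and C9-C4 gain double-bond character, and C11-C5 and C4-C8, the two double bonds of the starting structure, stand in the six-membered ring of the product.

The starting structure is a bicycle. C6 and C9 are its bridgeheads, and three two-carbon bridges join them: C11 and C5, which carry one double bond and a cyano group each; C8 and C4, which carry the second double bond and a hydrogen each; and C10 and C7, the saturated methylene bridge. C6 bears the chlorophenyl group and C9 a hydrogen. Any two of the bridges make a six-membered ring. Cutting out the saturated bridge leaves C6, C11, C5, C9, C4 and C8 as one ring.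

Each of these six atoms keeps its substituent: the ring product `N#C[c:5]1[cH:9][cH:4][cH:8][c:6](-c2ccc(Cl)cc2)[c:11]1C#N` has cyano groups on the neighbours C5 and C11, the chlorophenyl group on C6 beside C11, and hydrogens on C8, C4 and C9. Every hydrogen stays on its carbon, and each of the two bonds that break ends at a bridgehead. Read in reverse, the step is the addition of ethene across C6 and C9 of that ring. What remains is the height of the barrier at this one saddle point.

Each number in a solvent rests on single points at the gas-phase geometries, in electronic energy at B3LYP-D3(BJ)/def2-SVP, and is set against the gas phase; the barrier is counted from the minimum at the reactant end of the path; up to 0.5 kcal/mol counts as about the same. The calculation gives a barrier of 28.2 kcal/mol in the gas phase for this step. The saddle point joins the bicycle to the pair of products. Acetonitrile lowers the barrier by 1.0 kcal/mol in the conductor-like model and lowers it by 0.5 kcal/mol in SMD: the second counts as about the same as in the gas phase. Toluene lowers the barrier by 0.5 kcal/mol in the conductor-like model and raises it by 0.1 kcal/mol in SMD: both count as about the same as in the gas phase. Between the two solvents in the conductor-like model the barrier differs by 0.5 kcal/mol, which counts as about the same. The charges are IAO charges. The labelled atoms are the six ring carbons C4, C5, C6, C8, C9 and C11 and the two methylene carbons C7 and C10, and at them C6-C10 and C9-C7 break, C7-C10 rises to a double bond, C6-C11, C6-C8, C5-C9 and C9-C4 gain double-bond character, and C11-C5 and C4-C8 pass from double bonds into the ring of the product. Signs aside, the labelled atoms bear about as much charge at the transition state as at the reactant end of the path. Of every 100 steps computed alike whose labelled atoms bear about as much charge, signs aside, at the transition state, acetonitrile in the conductor-like model lowers the barrier in 46, leaves it about the same in 36 and raises it in 18: this step is one of the 46 with the lower barrier; in SMD acetonitrile leaves this step's barrier about the same.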